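How much does the barrier of this step differ from one level of theory to another?

Let us start from the drawing: `COc1cccc([C:7]2=[C:4](C(F)(F)F)[CH2:2][C:9](=[O:5])[CH2:3]2)c1>>COc1cccc([C:7]([C:4](C(F)(F)F)=[CH2:2])=[CH2:3])c1.[C-:9]#[O+:5]`. The reactant is a five-membered ring ketone. The carbonyl carbon C9 carries O5 and sits between two methylene groups, C2 and C3. C2 is bonded to C4, which bears the trifluoromethyl group. C3 is bonded to C7, which bears an aryl ring with a methoxy group. C4 and C7 share the double bond of the ring. On the right stand an open chain with two methylene ends and carbon monoxide. Reading across, C2-C9 breaks and C3-C9 breaks. C2-C4 rises to a double bond, C7-C3 rises to a double bond, C9-O5 rises to a triple bond, and C4-C7 drops to a single bond.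

The step drawn here, read from left to right, is a cheletropic loss of carbon monoxide from a cyclic ketone to a diene.

The saddle point and the minima on both sides were optimised at B3LYP-D3(BJ)/def2-SVP, and every other level here is a single point on those geometries. Two questions are open. How high is the barrier, and what energy separates the two sides? How far do those two numbers differ from level to level?

What follows is electronic energy at B3LYP-D3(BJ)/def2-SVP in the gas phase wherever nothing else is named, with each barrier counted from the reactant at its lowest located minimum. The calculation finds a barrier of 55.9 kcal/mol in electronic energy above the reactant at its lowest located minimum at B3LYP-D3(BJ)/def2-SVP in the gas phase. Beside it stands a reaction energy in electronic energy between the separate, relaxed molecules of the two sides at B3LYP-D3(BJ)/def2-SVP in the gas phase that comes to 33.1 kcal/mol.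

Now take the single points in turn. The computed step has a barrier of 55.8 kcal/mol in electronic energy above the reactant at its lowest located minimum at B3LYP/6-31G(d)//B3LYP-D3(BJ)/def2-SVP in the gas phase. For the two sides there is a reaction energy in electronic energy between the separate, relaxed molecules of the two sides at B3LYP/6-31G(d)//B3LYP-D3(BJ)/def2-SVP in the gas phase that comes to 29.4 kcal/mol. In electronic energy in the gas phase, the change from B3LYP-D3(BJ)/def2-SVP to B3LYP/6-31G(d)//B3LYP-D3(BJ)/def2-SVP moves the barrier, counted from the reactant at its lowest located minimum, by 0.1 kcal/mol, which counts as about the same.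

Next comes another single point. Here the step has a barrier of 54.4 kcal/mol in electronic energy above the reactant at its lowest located minimum at M06-2X/6-311+G(d,p)//B3LYP-D3(BJ)/def2-SVP in the gas phase. The two sides stand apart by a reaction energy in electronic energy between the separate, relaxed molecules of the two sides at M06-2X/6-311+G(d,p)//B3LYP-D3(BJ)/def2-SVP in the gas phase that comes to 25.3 kcal/mol. In electronic energy in the gas phase, the change from B3LYP-D3(BJ)/def2-SVP to M06-2X/6-311+G(d,p)//B3LYP-D3(BJ)/def2-SVP lowers the barrier, counted from the reactant at its lowest located minimum, by 1.5 kcal/mol.

A further single point stands on the same geometries. This one yields a barrier of 54.7 kcal/mol in electronic energy above the reactant at its lowest located minimum at M06-2X/def2-TZVP//B3LYP-D3(BJ)/def2-SVP in the gas phase. With it comes a reaction energy in electronic energy between the separate, relaxed molecules of the two sides at M06-2X/def2-TZVP//B3LYP-D3(BJ)/def2-SVP in the gas phase that comes to 24.7 kcal/mol. In electronic energy in the gas phase, the change from B3LYP-D3(BJ)/def2-SVP to M06-2X/def2-TZVP//B3LYP-D3(BJ)/def2-SVP lowers the barrier, counted from the reactant at its lowest located minimum, by 1.2 kcal/mol.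

Two levels remain. The step now has a barrier of 60.2 kcal/mol in electronic energy above the reactant at its lowest located minimum at ωB97X-D/6-311+G(d,p)//B3LYP-D3(BJ)/def2-SVP in the gas phase. Beside it we read a reaction energy in electronic energy between the separate, relaxed molecules of the two sides at ωB97X-D/6-311+G(d,p)//B3LYP-D3(BJ)/def2-SVP in the gas phase that comes to 30.9 kcal/mol. In electronic energy in the gas phase, the change from B3LYP-D3(BJ)/def2-SVP to ωB97X-D/6-311+G(d,p)//B3LYP-D3(BJ)/def2-SVP raises the barrier, counted from the reactant at its lowest located minimum, by 4.4 kcal/mol.

One single point is left. It yields a barrier of 64.0 kcal/mol in electronic energy above the reactant at its lowest located minimum at ωB97X-D/def2-SVP//B3LYP-D3(BJ)/def2-SVP in the gas phase. For the two sides we have a reaction energy in electronic energy between the separate, relaxed molecules of the two sides at ωB97X-D/def2-SVP//B3LYP-D3(BJ)/def2-SVP in the gas phase that comes to 36.9 kcal/mol. In electronic energy in the gas phase, the change from B3LYP-D3(BJ)/def2-SVP to ωB97X-D/def2-SVP//B3LYP-D3(BJ)/def2-SVP raises the barrier, counted from the reactant at its lowest located minimum, by 8.1 kcal/mol.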